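Notes to self on the insertion of `[C-:1]#[O+:2]` into `C[N:7](O)[C:9](N)=O`, giving `CN(O)C(=O)C(N)=O`.

Bonds to be made and broken: C1-C9 forms, N7-C1 forms, N7-C9 breaks. Those are the changes that the drawings show. With labels the whole thing is `[C-:1]#[O+:2].C[N:7](O)[C:9](N)=O>>C[N:7](O)[C:1](=[O:2])[C:9](N)=O`.

Reading the structures. C1 is the carbon of the small partner and carries a formal negative charge, with O2 formally positive. N7 in the other partner bears a methyl group, a hydroxyl group and the carbonyl carbon C9. C9 in turn bears an amino group and its own oxygen. In the product C1 stands between N7 and C9, so a single atom has slipped into what used to be a direct link. C1, N7 and C9 make up a three-membered ring at the transition state. O2 hangs on C1 outside that ring.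

Questions I want answered from the path. Where do the three ring atoms stand at a point near the start of the stretch, and what is the energy there? Where along the stretch does the transition state lie? At the transition state, which has come further, the new carbon-carbon link or the breaking of the old link at nitrogen? How high is the barrier, and what does a second level make of it?

Two conventions, written down once. For the energies, the level is B3LYP-D3(BJ)/def2-SVP in the gas phase and the energies are given in electronic energy, unless something else is named; a barrier is counted from the complex of the two partners. For the bonding, by bond order is meant the Wiberg bond order in the IAO basis, by charge the IAO charge.

Now along the path, from the reactant end. The thing to look at is the triangle: how close C1 is to each of its two future neighbours, and how long the old link has become. In the calculation, 26% into the stretch of the path in which the bonds change, the electronic energy at B3LYP-D3(BJ)/def2-SVP in the gas phase stands at 38.2 kcal/mol above the complex of the two partners; C1-C9 is 2.33 Å long (bond order 0.04), N7-C1 is 1.79 Å long (0.53), N7-C9 is 1.62 Å long (0.78).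

Next thing to look at is the top region, same three distances and the same three bond orders. Just past the top, 49% into that stretch the energy stands at 60.4 kcal/mol; C1-C9 is 1.97 Å long (bond order 0.40), N7-C1 is 1.49 Å long (0.97), N7-C9 is 1.89 Å long (0.39).

Location of the saddle point: the transition state comes at 47% of the stretch of the path in which the bonds change. As a verdict on its character, judged by how far the bond changes have come, the transition state is central.

Then the question about the pair of bonds at C9. The computed bond orders say that at the transition state, C1-C9 is less advanced than N7-C9. Each bond also has its own midpoint. N7-C1 reaches half of its change at 33% of the stretch of the path in which the bonds change. N7-C9 reaches half of its change at 42% of that stretch, and C1-C9 reaches half of its change at 52% of that stretch.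

On the overall form of the profile, the path runs in one stage.

Now the height. The path itself has a barrier of 60.7 kcal/mol in electronic energy above the complex of the two partners at B3LYP-D3(BJ)/def2-SVP in the gas phase. A single-point energy on the same geometries gives a barrier of 67.1 kcal/mol in electronic energy above the complex of the two partners at ωB97M-V/def2-TZVP//B3LYP-D3(BJ)/def2-SVP in the gas phase.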